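`C1CC1[N+:2](=[CH2:3])[O-:4].C/[CH:8]=[N:6]/C`

A cyclopropyl group sits on N2, a methyl group on N6 and another methyl group on C8: `C1CC1[N+:2](=[CH2:3])[O-:4].C/[CH:8]=[N:6]/C>>C[C@H:8]1[O:4][N:2](C2CC2)[CH2:3][N:6]1C`. As drawn, from left to right, this step is a 1,3-dipolar cycloaddition of a nitrone to an imine.

What does each molecule bring to the step? The nitrone has a formal positive charge on N2 and a formal negative charge on O4. N2 is double-bonded to C3, a methylene end, and single-bonded to O4. The imine has its double bond between N6 and C8, and C8 also bears one hydrogen.

Which bonds change? Two bonds form: C3-N6 joins the methylene end to the imine nitrogen, and O4-C8 joins the nitrone oxygen to the imine carbon. C3-N2 drops to a single bond, and N6-C8 drops to a single bond.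

What does the product look like? It is a neutral five-membered ring, drawn in the order C8, O4, N2, C3, N6, with no formal charges. C8 is a stereocentre in the drawing, bearing its methyl group, one hydrogen, O4 and N6.

Barriers are heights above the separated molecules; no structure was relaxed in a solvent model: each such model acts on the gas-phase geometries as they are; barriers are told in electronic energy, at B3LYP-D3(BJ)/def2-SVP. The transition state computed for this step is the endo one; the exo one lies lower in energy. For this step the calculation gives a barrier of 15.5 kcal/mol in the gas phase and of 17.9 kcal/mol in a conductor-like polarizable continuum model of acetonitrile, and the shift is +2.4 kcal/mol. With 63 steps of this class counted, the same change of medium shifts the barrier by +3.7 kcal/mol in the median, and by +2.4 kcal/mol to +4.8 kcal/mol in eight of ten; this step, itself counted, lies at the lower edge of that span. Where a further step of this class comes in, to get the barrier in the conductor-like model of acetonitrile, add 3.7 kcal/mol to the one in the gas phase, the margin being 1.3 kcal/mol (so far does the span reach from its median); that margin is on the change of medium alone. For the step at hand, 15.5 kcal/mol plus 3.7 kcal/mol gives 19.2 kcal/mol, beside 17.9 kcal/mol computed in the conductor-like model of acetonitrile; the gap, 1.3 kcal/mol, lies inside the margin; with nothing added the gap would be 2.4 kcal/mol.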